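`o1[cH:2][cH:5][cH:4][cH:3]1.O=C1C=CC(=O)[CH:9]=[C:1]1F`

Six atoms carry all the bond changes at the saddle point, and they close a ring there: C1, C2, C5, C4, C3, C9. Four of them come from the furan `o1[cH:2][cH:5][cH:4][cH:3]1`, namely C2, C5, C4 and C3. The other two, C1 and C9, are one double bond of the fluorinated quinone `O=C1C=CC(=O)[CH:9]=[C:1]1F`; C1 bears the fluorine, C9 a hydrogen. Reading the drawn structures: C2-C1 forms and C3-C9 forms. C2-C5 drops to a single bond, and C4-C3 drops to a single bond. C5-C4 rises to a double bond. C1-C9 drops to a single bond. The product is `O=C1C=CC(=O)[C@@H:9]2[C@@H:3]3O[C@@H:2]([CH:5]=[CH:4]3)[C@:1]12F`, with the furan oxygen bridging C2 and C3, and the approach located is the exo one.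

Note to self on how the data were made: saddle point and minima were optimised at B3LYP-D3(BJ)/def2-SVP in the gas phase, and every other level is a single point on those structures.

Questions to keep open. How high is the barrier at the geometry's own level? What does each other level do to that number? Does the sign of the reaction energy stay put from level to level?

Convention before any energy: what follows is electronic energy at B3LYP-D3(BJ)/def2-SVP in the gas phase wherever nothing else is named, with each barrier counted from the separated molecules.

Shifts before absolute values, going through the level names in order. Taking the same functional and basis without its correction term, set against B3LYP-D3(BJ)/def2-SVP, B3LYP/def2-SVP//B3LYP-D3(BJ)/def2-SVP raises the barrier, counted from the separated molecules, by 9.2 kcal/mol, both in electronic energy in the gas phase. Next in line, set against B3LYP-D3(BJ)/def2-SVP, ωB97X-D/6-311+G(d,p)//B3LYP-D3(BJ)/def2-SVP raises the barrier, counted from the separated molecules, by 2.3 kcal/mol, both in electronic energy in the gas phase. With the other basis set, set against B3LYP-D3(BJ)/def2-SVP, ωB97X-D/def2-TZVP//B3LYP-D3(BJ)/def2-SVP raises the barrier, counted from the separated molecules, by 5.4 kcal/mol, both in electronic energy in the gas phase. For the remaining one with a shift available, set against B3LYP-D3(BJ)/def2-SVP, ωB97M-V/def2-TZVP//B3LYP-D3(BJ)/def2-SVP raises the barrier, counted from the separated molecules, by 2.2 kcal/mol, both in electronic energy in the gas phase.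

Now the barriers themselves: keeping the structures of the saddle point and of the minima on both sides as B3LYP-D3(BJ)/def2-SVP gave them, the barrier in electronic energy above the separated molecules in the gas phase is 14.9 kcal/mol at B3LYP-D3(BJ)/def2-SVP, 24.1 kcal/mol at B3LYP/def2-SVP, 13.9 kcal/mol at M06-2X/6-31G(d), 17.1 kcal/mol at ωB97M-V/def2-TZVP, 17.3 kcal/mol at ωB97X-D/6-311+G(d,p) and 20.3 kcal/mol at ωB97X-D/def2-TZVP.

Reaction energies, kept apart from the barriers. The geometry's own level has a reaction energy in electronic energy between the separate, relaxed molecules of the two sides at B3LYP-D3(BJ)/def2-SVP in the gas phase that comes to -4.5 kcal/mol. The single points then supply a reaction energy in electronic energy between the separate, relaxed molecules of the two sides at B3LYP/def2-SVP//B3LYP-D3(BJ)/def2-SVP in the gas phase that comes to 4.1 kcal/mol. Then comes a reaction energy in electronic energy between the separate, relaxed molecules of the two sides at M06-2X/6-31G(d)//B3LYP-D3(BJ)/def2-SVP in the gas phase that comes to -11.2 kcal/mol. After it stands a reaction energy in electronic energy between the separate, relaxed molecules of the two sides at ωB97X-D/6-311+G(d,p)//B3LYP-D3(BJ)/def2-SVP in the gas phase that comes to -9.8 kcal/mol. The other basis set yields a reaction energy in electronic energy between the separate, relaxed molecules of the two sides at ωB97X-D/def2-TZVP//B3LYP-D3(BJ)/def2-SVP in the gas phase that comes to -6.3 kcal/mol. To finish the set, I note a reaction energy in electronic energy between the separate, relaxed molecules of the two sides at ωB97M-V/def2-TZVP//B3LYP-D3(BJ)/def2-SVP in the gas phase that comes to -10.5 kcal/mol.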